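Which bonds have to be made and which broken, by atom label, in `[CH2:5]=[O+:1][O-:9].CC(=O)[C:8](C)=[CH2:6]>>CC(=O)[C@@:8]1(C)[CH2:5][O:1][O:9][CH2:6]1`?

The step drawn here, read from left to right, is a 1,3-dipolar cycloaddition of a carbonyl oxide to an alkene.

Two bonds are new on the product side: C5-C8 and O9-C6. No atom leaves its partner. C5-O1 drops to a single bond, and C8-C6 drops to a single bond.

What are the two molecules on the left? The carbonyl oxide `[CH2:5]=[O+:1][O-:9]` has a methylene carbon, C5, double-bonded to O1; O1 carries the formal positive charge and O9 the formal negative charge. The alkene `[CH2:6]=[C:8](C)C(C)=O` has a methylene end, C6, double-bonded to C8, and C8 carries a methyl group and an acetyl group.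

What stands on the right? The product `CC(=O)[C:8]1(C)[CH2:5][O:1][O:9][CH2:6]1` is a neutral five-membered cyclic peroxide. The formal charges on O1 and O9 are gone. C8 now has four carbon neighbours: the methyl carbon, the acetyl carbon, C5 and C6.

The geometries come from B3LYP-D3(BJ)/def2-SVP and stay the same at both levels; a reaction energy is the difference between the separate, relaxed molecules of the two sides; the comparison is of electronic energies in the gas phase.

This step's reaction energy is -62.8 kcal/mol at B3LYP-D3(BJ)/def2-SVP and -55.6 kcal/mol at B3LYP-D3(BJ)/def2-TZVP; that is a shift of +7.2 kcal/mol.

Over 241 counted steps of this class, the median shift is +7.1 kcal/mol and eight of ten fall between +6.5 kcal/mol and +8.1 kcal/mol; this step, one of those counted, lies inside that span.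

With a further step of this class in hand, its reaction energy at B3LYP-D3(BJ)/def2-SVP plus 7.1 kcal/mol stands for the one at B3LYP-D3(BJ)/def2-TZVP, usually to within 1.0 kcal/mol, that span's farthest reach from its median; what the margin covers is the shift's spread among the counted steps, not the error of either level.

For this step the rule yields -62.8 kcal/mol plus 7.1 kcal/mol, that is -55.7 kcal/mol, against -55.6 kcal/mol at B3LYP-D3(BJ)/def2-TZVP; the difference, 0.1 kcal/mol, is inside the margin.

How often such an estimate holds was counted on some computed cases of the class; for further cases it may hold less often.

B3LYP-D3(BJ)/def2-TZVP puts this step's reaction energy too high: on the same geometries ωB97M-V/def2-TZVP gives -66.8 kcal/mol.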